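Draw the two lactones side by side: `CO[C:5]1=[C:4](Cl)[CH2:6][O:7][C:8](=O)[CH2:1]1` and `O=[C:8]1[CH2:1][C:5](c2ccncc2)=[C:4](Cl)[CH2:6][O:7]1`. Both are six-membered rings with the same parts: a chlorine on C4, a double bond between C4 and C5, an ester group at C8 and O7, and methylene carbons at C1 and C6. The one change is the group on C5: methoxy in one ring, 4-pyridyl in the other. No bond to C5 breaks. It sits next to C1, the carbon that gives up its bond to C8. To reach the products, C1-C8 and C6-O7 break and carbon dioxide leaves. O7-C8 and C1-C5 rise to double bonds, C4-C6 rises to a double bond and C5-C4 drops to a single bond, giving a diene that still bears the group on C5.

The forecaster pictured the C6, C4, C5 part of the ring taking on allyl-cation character at the transition state. It reasoned that a group on C5 able to push electrons into that array would help the transition state more than the closed lactone. The forecaster expected the methoxy oxygen to feed its lone pair into that array. The forecaster judged the 4-pyridyl ring to be electron-poor, and it expected that ring to gain little on going to the transition state. The forecaster concluded that the methoxy member would have the lower barrier, and it guessed how wide the gap would be.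

In the calculation, the level is ωB97M-V/def2-TZVP//B3LYP-D3(BJ)/def2-SVP in the gas phase and the energies are given in electronic energy, unless something else is named; a barrier is counted from the reactant at its lowest located minimum. The order of the two members: the blind forecast that the methoxy member would have the lower barrier holds: the barrier in electronic energy above the reactant at its lowest located minimum at ωB97M-V/def2-TZVP//B3LYP-D3(BJ)/def2-SVP in the gas phase for the 4-pyridyl member, 48.7 kcal/mol, is higher than that for the methoxy member, 35.8 kcal/mol. As for the width of the gap, the blind forecast of 3.0 kcal/mol for the gap by which the methoxy member would lie below the other, both barriers taken in electronic energy above the reactant at its lowest located minimum at ωB97M-V/def2-TZVP//B3LYP-D3(BJ)/def2-SVP in the gas phase, came out 9.9 kcal/mol too small. Going from methoxy to 4-pyridyl on C5, the barrier in electronic energy above the reactant at its lowest located minimum at ωB97M-V/def2-TZVP//B3LYP-D3(BJ)/def2-SVP in the gas phase of the 4-pyridyl member lies 12.9 kcal/mol above that of the methoxy member.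

Now the transition states, one bond at a time. C5 is joined to C1. The next bond to ask about is C1-C8. The bond orders are of Wiberg's kind, in the IAO basis, at B3LYP-D3(BJ)/def2-SVP. In the optimised structures, C1-C8 at the transition state of the methoxy member, 1.68 Å, is shorter than that bond at the transition state of the 4-pyridyl member, 1.77 Å. For the same pair of structures, the share of its change in bond order that C1-C8 has made at the transition state of the methoxy member, 25%, is smaller than that at the transition state of the 4-pyridyl member, 37%. The other bond to break is C6-O7. The two members are about the same in the C6-O7 distance and the share of its change in bond order that C6-O7 has made, all at the transition state. Each member also has its own balance between these two bonds: at the transition state of the methoxy member, C1-C8 is less advanced than C6-O7, and C6-O7 is further along than C1-C8 at the transition state of the 4-pyridyl member. The transition state is central in both members.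

The step ends with the diene and carbon dioxide apart, and the reaction energy in electronic energy between the separate, relaxed molecules of the two sides at ωB97M-V/def2-TZVP//B3LYP-D3(BJ)/def2-SVP in the gas phase for the 4-pyridyl member, 1.0 kcal/mol, is higher than that for the methoxy member, -3.0 kcal/mol.

Does the C1-C8 distance at the transition state go along with the barrier here?

In this pair the lower barrier in electronic energy above the reactant at its lowest located minimum at ωB97M-V/def2-TZVP//B3LYP-D3(BJ)/def2-SVP in the gas phase goes with the shorter C1-C8 distance at the transition state.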